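The first thing the forecaster thought on seeing `c1ccc(c(N([C:7]([c:3]2sc(cc2)SC)=[CH2:8])C(=O)CCl)c1C)C.C[CH:6]C>>[C:7]([c:3]1ccc(SC)s1)(N(c1c(cccc1C)C)C(=O)CCl)[CH2:8][CH:6](C)C` was that the unpaired electron would land on C7, where the thiophene ring should spread it strongly. The forecaster reasoned that the methylthio group at the far ring position would help with this. The forecaster thought the nitrogen lone pair would add a lesser share.

What does the drawing itself settle? C6 of the isopropyl radical bonds to the methylene carbon C8, and C8-C7 turns into a single bond. C7 carries the ring carbon C3 and the amide nitrogen. The change drawn is an addition of a carbon radical at the methylene carbon of a vinyl arene.

What has to be known beyond that? Two things: how high the barrier is, and how far apart C8 and C6 stand at the saddle point.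

The forecaster expected a clearly exothermic step, and it reasoned that this pointed to an early transition state with a long forming bond. The forecaster judged the isopropyl radical to be nucleophilic and the alkene to be fairly electron-rich, which it thought would give little polar assistance. The forecaster assumed the chloroacetyl group would exert only a mild inductive pull. The barrier should then look like that of a secondary alkyl radical adding to a styrene. On top of that the forecaster expected a cost for losing the dispersion contact between the partners. It reasoned that a somewhat tighter transition state would add a further free-energy penalty.

How high is the step, then? First the terms: values are gas-phase free energy (low modes after Grimme, at 298 K and 1 atm), measured from the two partners' complex. OrbMol v2 (a neural network potential) yielded energies and geometries.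

The climb comes out as a 6.5 kcal/mol barrier, and the blind guess of 8.5 kcal/mol for the barrier lies 2.0 kcal/mol over the calculated value. And what does the step yield overall? The answer is a reaction energy of -29.5 kcal/mol from start to end of the path. The start is one located arrangement of the partners, in one conformer, which need not be the lowest.

What can the bonds tell? The drawn double bond appears with C8-C7 at 1.33 Å in the path's first minimum, and the link to the ring with C7-C3 at 1.49 Å at the path's start. The product side has C8-C7 measuring 1.51 Å at the path's end, C7-C3 measuring 1.41 Å at the path's end and C8-C6 measuring 1.55 Å at the product end of the path. The saddle point, the picture in question, has C8-C7 at 1.36 Å at the saddle point and C7-C3 measuring 1.47 Å in the transition state.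

And the forming bond? The transition state has C8-C6 measuring 2.37 Å in the transition structure, and the forecast of 2.32 Å for C8-C6 is 0.05 Å shorter than the calculated value. The potential was fitted to ωB97M-V with def2-TZVPD.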